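The forecaster could see the two reactants, `[H]/N=[CH:9]\[N:6]=C` and `C=C(C)[CH2:7][OH:3]`, the three products, `C=C(C)[CH:7]=[O:3]`, `C=[NH:6]` and `N=[CH2:9]`, and the bonds that change between them. It could see no energy, no distance and no geometry of the saddle point. As drawn, the changes are these. H7 sits on C7 of the alcohol, and in the products it sits on C9: C7-H7 breaks and H7-C9 forms. H3 sits on O3, and in the products it sits on N6: O3-H3 breaks and H3-N6 forms. The bond C9-N6 breaks, which leaves two small imines. C7-O3 rises to a double bond in the aldehyde. The reacting atoms C7, H7, C9, N6, H3 and O3 make up a ring of six atoms at the transition state.

On the barrier, the forecaster reasoned that three bonds have to break and that C9 would be poorly disposed to take up a hydrogen of hydride character. It expected the carbon-nitrogen bond to be costly to cleave, since it thought conjugation would lend this bond some double-bond character. The forecaster concluded that the barrier should be high. On the two new bonds, the forecaster argued that the lone pair on N6 should draw the proton over, so that H3 would sit largely on N6 at the transition state. The transfer of H7 was expected to be the harder part, and its distance to C9 should then be that of a partly made bond. The forecaster judged that an advanced proton transfer and an energy-consuming step should place the transition state late.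

The saddle point and the energies are the RGD1 data set's: electronic energies at B3LYP-D3/TZVP in the gas phase, each side as the set optimised it, each molecule on its own. The set assigned the saddle point to this reaction with a trained classifier and reports no path followed from it at a DFT level. Bond orders (Wiberg, IAO basis) and IAO charges are ours, at B3LYP-D3(BJ)/def2-SVP on the set's geometries.

The geometry of the saddle point comes before the energies. For the new bond to carbon, the optimised structure has H7-C9 at 1.30 Å at the transition state; the forecast of 1.40 Å for H7-C9 is 0.10 Å longer than the calculated value and counts as a hit. The new bond to nitrogen appears with H3-N6 at 1.10 Å. The forecast of 1.10 Å for H3-N6 is exactly the calculated value and counts as a hit. The three breaking bonds are found with C7-H7 at 1.48 Å, O3-H3 at 1.47 Å and C9-N6 at 1.52 Å.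

The bond orders say how far each bond has changed in this one picture. On the two forming bonds: H7-C9 has made 55% of its change in bond order, and H3-N6 has made 71% of its change in bond order. Among the breaking bonds, C7-H7 has made 63% of its change in bond order, and O3-H3 has made 74% of its change in bond order. The bond that holds the two imine parts is a separate case: C9-N6 has made 24% of its change in bond order. The carbonyl bond of the aldehyde shows a bond order of 1.39 for C7-O3. Over the whole set, the several forming and breaking bonds have made 58% of their change in bond order on average. As to the position of the saddle point, the blind forecast that the transition state would be late does not hold: the saddle point is central.

The energies remain. Between the two sides the calculation finds a 10.4 kcal/mol reaction energy. For the back reaction there is a 36.5 kcal/mol reverse barrier above the separate products. In the forward direction the saddle point stands as a 46.9 kcal/mol barrier above the separate reactants, and the blind forecast of 60.0 kcal/mol for the barrier lies 13.1 kcal/mol over the calculated value. A second calculation, at the more reliable ωB97M-V/def2-TZVP//B3LYP-D3(BJ)/def2-SVP and with each molecule at its lowest located minimum, gives this step a forward barrier of 56.5 kcal/mol and a reaction energy of +14.8 kcal/mol.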